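In the reaction `C[CH:5](C)[C:7](C)(C)[NH:8][CH2:4]N>>C[C-:7](C)/[NH+:8]=[CH:4]\N.C[CH2:5]C`, the reactant `C[CH:5](C)[C:7](C)(C)[NH:8][CH2:4]N` has C7 bearing two methyl groups, the nitrogen N8 and the carbon C5, and no hydrogen. C5 is the central carbon of an isopropyl group: it bears two methyl groups and one hydrogen. N8 is a secondary amine nitrogen with one hydrogen, and its other carbon neighbour is C4. C4 is a methylene carbon that bears a primary amino group, so it stands between two nitrogens; H4 is one of its two hydrogens. What is called its class here: steps of two public data sets, computed anew, whose bonds form, break and change in order between the same elements and in the same pattern as this one's. One molecule gives two products. Two bonds break, C7-C5 and C4-H4, and one bond forms, C5-H4, all in the same step. The isopropyl carbon C5 thus parts from C7 and takes up H4 from C4. C7-N8 is drawn as a single bond on both sides of the arrow. One product is propane, `C[CH2:5]C`, in which C5 bears the former H4 in the place of C7. The other product is `C[C-:7](C)/[NH+:8]=[CH:4]\N`. New in it is a carbon-nitrogen double bond between the former methylene carbon and the former amine nitrogen, which now bears a formal positive charge and keeps its hydrogen. C7 bears a formal negative charge and keeps its two methyl groups; C4 bears the amino group and one hydrogen. The reactant and propane carry no formal charge. On geometries from B3LYP-D3(BJ)/def2-SVP throughout: electronic energies in the gas phase, with barriers from the minimum at the reactant end of the path. From B3LYP/def2-SVP to B3LYP-D3(BJ)/def2-SVP this step's barrier goes from 72.0 kcal/mol to 72.8 kcal/mol: by +0.8 kcal/mol. Of its class 79 steps are computed alike: for them that move has a median of -0.2 kcal/mol, and eight of ten lie between -0.6 kcal/mol and +0.7 kcal/mol: this step lies over the upper end of that span. The class's median move, -0.2 kcal/mol, is small: what counts on a next step of this class computed alike is the allowance: the barrier at B3LYP/def2-SVP with the median added came within 0.9 kcal/mol of the barrier at B3LYP-D3(BJ)/def2-SVP in eight of ten or more of these steps. For this step the sum did not come within the allowance: 71.8 kcal/mol, 1.0 kcal/mol from its barrier at B3LYP-D3(BJ)/def2-SVP; with nothing added the two barriers lie 0.8 kcal/mol apart; this step is itself among the 79 steps counted. On the same geometries the more reliable ωB97M-V/def2-TZVP gives this step a barrier of 84.4 kcal/mol.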